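In `C[Si](C)(C)C/C=[C:4]1/[CH2:2][C:6](=O)[O:7]1>>C[Si](C)(C)CC=[C:4]=[O:7].O=[C:6]=[CH2:2]` two bonds have to break, C2-C4 and C6-O7. Nothing new forms between atoms that start apart. Two other bonds stay in place and change character: C2-C6 rises to a double bond, and O7-C4 rises to a double bond. The starting material, `C[Si](C)(C)C/C=[C:4]1/[CH2:2][C:6](=O)[O:7]1`, is a four-membered lactone with an alkene carbon attached to the ring by a double bond. The ring is built from three carbons and one oxygen. Going round it, C4 is bonded to C2 and O7, C2 is a methylene carbon joined to C6, C6 is the carbonyl carbon of the lactone, and O7 is the ring oxygen, bonded to both C6 and C4. The step drawn here, read from left to right, is a [2+2] cycloreversion of a 4-alkylidene beta-lactone to two ketenes. Now for what each reacting atom carries. C4 holds the exocyclic double bond, and the carbon at the other end of it has one hydrogen and a trimethylsilylmethyl group: a methylene linked to a silicon with three methyl groups. Between C4 and the silicon lie the alkene carbon and that methylene. C2 carries two hydrogens. C6 carries its carbonyl oxygen. O7 carries nothing beyond its two ring neighbours. Draw a line through the ring along C2-C4 and C6-O7 and two fragments come apart, each with one pair of ring atoms. C4 and O7 leave as `C[Si](C)(C)CC=[C:4]=[O:7]`, a ketene in which C4 is double-bonded to O7 and to the alkene carbon, which still holds the trimethylsilylmethyl group. C2 and C6 leave as `[CH2:2]=[C:6]=O`, plain ketene, where C6 is double-bonded to its old carbonyl oxygen and to C2, now a methylene end. The oxygen that was in the ring becomes the ketene oxygen of the silylated product, and the lactone carbonyl oxygen stays on C6. On the drawing, C4 and C6 each go from three neighbours to two, C2 from four to three, and O7 from two to one. At B3LYP-D3(BJ)/def2-SVP in the gas phase: electronic energies, counted from the minimum at the reactant end of the path; a bond's progress is the share made of its change in Wiberg bond order between the path's two ends. This step's barrier is 48.8 kcal/mol and its reaction energy +25.7 kcal/mol. At the saddle point C2-C4 measures 1.60 Å (bond order 0.78) and C6-O7 measures 2.41 Å (bond order 0.16). 53%: so far, on the mean, the two breaking bonds have come at the saddle point; over 53 steps of the class, computed alike, the median is 57%, and the middle eight tenths run from 54% to 62%: this step lies at the lower edge of that span, within a point of its end. Halved at the median of their reaction energies, +24.5 kcal/mol, these steps show a median of 60% at the saddle points of the less uphill half and of 56% in the other half: in this class the bonds have come further at the saddle points of the less uphill steps; this step is of the more uphill half. Beside two other classes computed alike, from the most downhill on, each with its median reaction energy and the median of how far the bonds have come at its saddle points: 143 steps of the kind a reduction of a carbonyl group by a borane (hydride from boron to carbon): -41.0 kcal/mol, 31%; 32 steps of the kind a cycloreversion of a primary ozonide to a carbonyl oxide and a carbonyl compound: -10.1 kcal/mol, 54%; this step's own class, 53 steps: +24.5 kcal/mol, 57%. Over the steps of this step's class the bond in C2-C4's place is the further along at the saddle point in 0 of every 100, the one in C6-O7's place in 98; in 2 the two are level or no call can be made; in this step C6-O7 is the further along. Eight of ten or more of the steps of this step's class keep within 5 points of its median; allow for as much on a next step of the class.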